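Which groups sit on the reacting atoms? The reaction as drawn is `C/[N+:6]([CH2-:3])=[CH:1]/C#N.C/[CH:7]=[CH:8]/[N+](=O)[O-]>>C[N:6]1[CH2:3][C@@H:7](C)[C@H:8]([N+](=O)[O-])[C@@H:1]1C#N`. As drawn, from left to right, this step is a 1,3-dipolar cycloaddition of an azomethine ylide to an alkene.

What does the ylide carry at its centre and at its two carbon ends? Its centre is N6, which bears a methyl group and a formal positive charge. N6 is joined to C3 and to C1. C3 is a methylene end with two hydrogens and the formal negative charge. C1 is tied to N6 by the drawn double bond and bears one hydrogen and a cyano group. So the two carbon ends differ: one has only hydrogens, the other a cyano group.

And the alkene? C7 and C8 share the double bond, drawn with the methyl group and the nitro group on opposite sides. C7 bears the methyl group and one hydrogen. C8 bears one hydrogen and the nitro group, attached through its nitrogen.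

Which carbons meet which? The labels pair the ends. C1-C8 forms, joining the cyano-bearing carbon to the nitro-bearing carbon. C3-C7 forms, joining the methylene end to the methyl-bearing carbon. In the same step, C8-C7 and C1-N6 each drop to a single bond.

What is new in the product? A saturated five-membered ring of one nitrogen and four carbons closes. N6 keeps its methyl group and now carries no formal charge. The cyano group on C1 and the nitro group on C8 stand on neighbouring ring carbons, and C3 is a ring methylene between N6 and C7, which keeps its methyl group. C1, C7 and C8 are drawn as stereocentres.

On geometries from B3LYP-D3(BJ)/def2-SVP throughout: electronic energies in the gas phase, with barriers from the complex of the two partners. This step's numbers are for its exo transition state. A complex of the two molecules lies 6.6 kcal/mol below them at B3LYP-D3(BJ)/def2-SVP, and the saddle point 2.3 kcal/mol below them: counted from the separated molecules the barrier would be negative, so the barriers here count from the complex. Keep basis-set superposition in mind: with a double-zeta basis, partners that sit close use each other's basis functions, so the complex and the saddle point both come out a few kcal/mol too low relative to the separated molecules.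

4.3 kcal/mol at B3LYP-D3(BJ)/def2-SVP, 7.3 kcal/mol at ωB97M-V/def2-TZVP: this step's barrier moves by +3.0 kcal/mol between the two. Its class, 308 steps computed alike, has a median of +1.5 kcal/mol for that change, with eight of ten from +0.4 kcal/mol to +2.5 kcal/mol: this step lies over the upper end of that span. For a next step of this class computed alike: add the class's median to the barrier at B3LYP-D3(BJ)/def2-SVP and allow for 1.1 kcal/mol: in eight of ten or more of these steps the sum lay that near the barrier at ωB97M-V/def2-TZVP. This step's own sum, 5.8 kcal/mol, misses its barrier at ωB97M-V/def2-TZVP by 1.5 kcal/mol: more than the allowance; with nothing added the two barriers lie 3.0 kcal/mol apart; this step is one of the 308 steps counted.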